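Two molecules meet in this step: `Br[C:5]([CH:1]=[CH2:3])=[CH2:7].Fc1ccccc1C[CH:2]=[O:6]>>Fc1ccccc1C[C@@H:2]1[CH2:3][CH:1]=[C:5](Br)[CH2:7][O:6]1`. Bromine sits on C5, an inner carbon of the diene, bonded to both C1 and C7, and C3 and C7 are the two methylene ends of the diene. The aldehyde carbon C2 carries a methylene link to a benzene ring, with fluorine on the ring position next to that link, and O6 is the carbonyl oxygen. Reading the two sides against each other, C3-C2 and C7-O6 are the new bonds, and these close a ring of six atoms holding C2, C3, C1, C5, C7 and O6. C1-C5 rises to a double bond, while C3-C1, C5-C7 and C2-O6 each drop to a single bond.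

The step drawn here, read from left to right, is a hetero-Diels-Alder reaction of a diene with a heterodienophile.

The forecaster reasoned that an aldehyde should be a poor partner for a plain diene, with a strong carbonyl pi bond and a mediocre orbital match. It expected no real help from the substituents: bromine should withdraw only mildly, and the benzyl group should offer nothing electronic. The forecaster concluded that the barrier should exceed that of an all-carbon case. For the overall energy, the forecaster reasoned that pi bonds are traded for sigma bonds plus one new carbon-carbon pi bond, at a net gain. The loss of conjugation in the diene should offset part of that gain. An oxygen partner would also give somewhat less than an all-carbon case.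

What follows is electronic energy at ωB97M-V/def2-TZVP on geometries from B3LYP-D3(BJ)/def2-SVP in the gas phase, with each barrier counted from the separated molecules, wherever nothing else is named. The endo transition state, in which the reacting atoms form a ring of six, gives a barrier of 26.1 kcal/mol in electronic energy above the separated molecules at ωB97M-V/def2-TZVP//B3LYP-D3(BJ)/def2-SVP in the gas phase. On the height of this climb, the blind forecast of 28.0 kcal/mol for the barrier in electronic energy above the separated molecules at ωB97M-V/def2-TZVP//B3LYP-D3(BJ)/def2-SVP in the gas phase turned out 1.9 kcal/mol too high, which counts as a hit.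

Other levels can be set beside this one. With the saddle point and the minima on both sides kept as optimised at B3LYP-D3(BJ)/def2-SVP, the barrier in electronic energy above the separated molecules in the gas phase comes to 20.4 kcal/mol at B3LYP-D3(BJ)/def2-SVP, 22.2 kcal/mol at M06-2X/6-31G(d), 26.1 kcal/mol at M06-2X/def2-TZVP, 18.4 kcal/mol at PBE0-D3(BJ)/def2-SVP and 26.1 kcal/mol at ωB97M-V/def2-TZVP. Three shifts start from the level of the geometry. In electronic energy in the gas phase, the change from B3LYP-D3(BJ)/def2-SVP to M06-2X/6-31G(d)//B3LYP-D3(BJ)/def2-SVP raises the barrier, counted from the separated molecules, by 1.8 kcal/mol. Next, in electronic energy in the gas phase, the change from B3LYP-D3(BJ)/def2-SVP to M06-2X/def2-TZVP//B3LYP-D3(BJ)/def2-SVP raises the barrier, counted from the separated molecules, by 5.7 kcal/mol. Finally, in electronic energy in the gas phase, the change from B3LYP-D3(BJ)/def2-SVP to PBE0-D3(BJ)/def2-SVP//B3LYP-D3(BJ)/def2-SVP lowers the barrier, counted from the separated molecules, by 2.0 kcal/mol.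

The step leads to the ring product, `Fc1ccccc1C[C@@H]1CC=C(Br)CO1`. The calculation also gives a reaction energy of -24.1 kcal/mol in electronic energy between the minima at the two ends of the path at B3LYP-D3(BJ)/def2-SVP in the gas phase. The path closes with a reaction energy of -25.3 kcal/mol in electronic energy between the minima at the two ends of the path at ωB97M-V/def2-TZVP//B3LYP-D3(BJ)/def2-SVP in the gas phase. The energy balance shows a reaction energy of -29.9 kcal/mol in electronic energy between the separate, relaxed molecules of the two sides at ωB97M-V/def2-TZVP//B3LYP-D3(BJ)/def2-SVP in the gas phase. The blind forecast of -26.0 kcal/mol for the reaction energy in electronic energy between the separate, relaxed molecules of the two sides at ωB97M-V/def2-TZVP//B3LYP-D3(BJ)/def2-SVP in the gas phase turned out 3.9 kcal/mol too high.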